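The reactant end of the path, where no bond has started to change, is the left side of `COC(=O)[C:2]#[N+:3][N-:5]C.c1csc([CH:8]=[O:7])c1>>COC(=O)[C:2]1=[N:3][N:5](C)[C@H:8](c2cccs2)[O:7]1`. The step drawn here, read from left to right, is a 1,3-dipolar cycloaddition of a nitrile imine to a carbonyl group.

In the nitrile imine `C[N-:5][N+:3]#[C:2]C(=O)OC`, C2 is triple-bonded to N3, and N3 is singly bonded to N5. N3 carries a formal positive charge and N5 a formal negative charge. C2 bears a methyl ester group, attached through the ester's carbonyl carbon, and N5 bears a methyl group. N3, between them, has no substituent. The three-atom unit therefore has a carbon end that carries an ester and a nitrogen end that carries a methyl group.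

In the aldehyde `[O:7]=[CH:8]c1cccs1`, C8 is double-bonded to O7 and carries one hydrogen. C8 is also attached directly to a thiophene ring, at the ring carbon next to sulfur. O7 is a terminal oxygen with no substituent.

Comparing the two sides of the drawing shows what has to change. Two bonds must form. The new bond C2-O7 joins the ester-bearing carbon to the aldehyde oxygen, and the new bond N5-C8 joins the methyl-bearing nitrogen to the aldehyde carbon. C2-N3 drops from the triple bond of the reactant to a double bond, and O7-C8 drops to a single bond. No connection between two atoms is severed anywhere in the drawing, and the formal charges on N3 and N5 are gone on the product side.

The product `COC(=O)[C:2]1=[N:3][N:5](C)[C@H:8](c2cccs2)[O:7]1` contains a five-membered ring that runs from C2 through N3, N5, C8 and O7 and back to C2. C2 keeps its ester group and N5 keeps its methyl group. C8 now bears O7, N5, the thiophene ring and its hydrogen, and it is drawn as a stereocentre of one defined configuration. The thiophene ring and the carbonyl group of the ester are drawn the same on both sides of the reaction.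

At the saddle point, the reacting atoms C2, N3, N5, C8 and O7 form a ring of five atoms. How far have the two forming bonds come at that point, and where does this step stand among its like?

At B3LYP-D3(BJ)/def2-SVP in the gas phase: electronic energies, counted from the complex of the two partners; a bond's progress is the share made of its change in Wiberg bond order between the path's two ends. The barrier comes to 9.8 kcal/mol, the reaction energy to -38.1 kcal/mol. The saddle point has C2-O7 at 2.03 Å (bond order 0.27) and N5-C8 at 2.26 Å (bond order 0.24). On the mean the two forming bonds have come 26% of their way at the saddle point; the 54 steps of its class computed alike show a median of 26%, eight of ten between 25% and 29%: this step lies at that median. These steps split at their median reaction energy, -42.9 kcal/mol: the more downhill half has its saddle points at a median of 26%, the other half at 27%: within a point of each other: in this class the two halves do not part; this step is of the less downhill half. Its class beside two others computed alike, in the order of their median reaction energies; each gives that median and the median of how far the bonds have come at the saddle points: this step's class, 54 steps: -42.9 kcal/mol, 26%; an uncatalysed four-centre hydrosilylation of an imine, 44 steps: -28.9 kcal/mol, 46%; an azide-tetrazole ring closure, 385 steps: +0.9 kcal/mol, 36%. Eight of ten or more of the steps of this step's class keep within 3 points of its median; allow for as much on a next step of the class. At the more reliable ωB97M-V/def2-TZVP the median reaction energy for the azide-tetrazole ring closure would be about -5 kcal/mol in place of +0.9 kcal/mol, so over half of the steps counted for it are downhill, not uphill.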